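`COc1ccc([N@@+:8](C)([CH2:1][C:2]#[CH:7])[O-:6])cc1>>COc1ccc([N:8](C)[O:6][CH:7]=[C:2]=[CH2:1])cc1`

`C[N@+:8](c1ccco1)([CH2:1][C:2]#[CH:7])[O-:6]>>C[N:8](c1ccco1)[O:6][CH:7]=[C:2]=[CH2:1]`

One class holds both reactions shown: taken from left to right as drawn, either one is a [2,3] shift of propargylamine N-oxides to O-allenyl hydroxylamines.

One group separates the two reactions: N8 carries a 4-methoxyphenyl ring in the 4-methoxyphenyl member and a 2-furyl ring in the 2-furyl member. The left-hand side of each reaction is an amine oxide. There N8 bears a formal positive charge and O6 a formal negative charge, and N8 is joined to the methylene carbon C1 of a chain that ends in the alkyne carbons C2 and C7, with C7 the terminal carbon. The right-hand side is a hydroxylamine with neither formal charge, and its chain is an allene in which C1 is now the terminal carbon and C7 is the carbon bonded to oxygen. The new bond is C7-O6, and C1-N8 is lost. C2-C1 is drawn single on the left and double on the right; C7-C2 is drawn triple on the left and double on the right. On both sides the changed group is bonded directly to N8, an atom whose bond changes, and it stands next to O6. In the 4-methoxyphenyl member, the ring is attached through the carbon opposite the methoxy group; in the 2-furyl member, through a carbon next to the ring oxygen.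

Reaction energies are ranked with their signs, the more negative being the lower, and not ranked at 1.0 kcal/mol or less apart; right-hand side less left-hand side, taken between the reactant and the product, each at its lowest located minimum: that is either member's reaction energy; structures are not part of the comparison: reactants and products are those optimised at B3LYP-D3(BJ)/def2-SVP for both levels; neither the kind of energy nor the medium changes: each number is an electronic reaction energy in the gas phase. The 4-methoxyphenyl member's reaction energy at B3LYP-D3(BJ)/def2-SVP amounts to -23.7 kcal/mol, the 2-furyl member's to -27.4 kcal/mol; the two differ by 3.7 kcal/mol, with the 2-furyl member the lower. The reaction energies at ωB97M-V/def2-TZVP are -16.5 kcal/mol (the 4-methoxyphenyl member) and -20.2 kcal/mol (the 2-furyl member): the 2-furyl member is lower in reaction energy by 3.7 kcal/mol. The difference, the 2-furyl member's reaction energy less the 4-methoxyphenyl member's, is itself a reaction energy: that of a formal exchange, the 2-furyl member's reaction run forwards and the 4-methoxyphenyl member's run backwards. The step from B3LYP-D3(BJ)/def2-SVP to ωB97M-V/def2-TZVP changes the reaction energy of the 4-methoxyphenyl member by +7.2 kcal/mol and that of the 2-furyl member by +7.2 kcal/mol: the difference stays at -3.7 kcal/mol, the same to the tenth. From 36 reactions of this class 46 pairs were formed and counted: a pair's difference changes by a median of 0.3 kcal/mol, against 6.6 kcal/mol for a reaction energy alone, both as sizes; in eight pairs out of ten the change is 1.1 kcal/mol or less; of 25 pairs with a lower member at B3LYP-D3(BJ)/def2-SVP, that member is still the lower at ωB97M-V/def2-TZVP in 20, the other one in none, and the call is too close in 5; the pairs counted for the class include this pair. If a further pair from the class is to be judged, the difference at ωB97M-V/def2-TZVP can be put equal to the one at B3LYP-D3(BJ)/def2-SVP, a rule that is off by 1.1 kcal/mol or less eight times out of ten; in 20 of the 25 ranked pairs the lower member stays the same; a difference changes by 0.3 kcal/mol in the median, a reaction energy on its own shifts by 6.6 kcal/mol: at least twice as much; what is measured is the change of level, not the error of either level. The rule holds exactly here: the difference is the same to the tenth at both settings; the ranking is the same both times: the 2-furyl member lies lower at B3LYP-D3(BJ)/def2-SVP and at ωB97M-V/def2-TZVP.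

How often such an estimate holds was counted on some computed cases of the class; for further cases it may hold less often.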